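Student: When somebody quotes "the barrier" of this cycloaddition, which number do they mean?

Tutor: Start with the two molecules as drawn. In `FC(F)(F)[C:3]([CH:4]=[CH2:2])=[O:7]` the carbonyl carbon C3 carries a trifluoromethyl group on one side and the vinyl unit C4 and C2 on the other, and O7 is the carbonyl oxygen. In `C1C[CH:9]=[CH:1]1` the double bond C1-C9 is part of a four-membered ring, closed by two methylene groups. The product is `FC(F)(F)[C:3]1=[CH:4][CH2:2][C@@H:1]2CC[C@@H:9]2[O:7]1`. Two bonds form: C2-C1 forms and O7-C9 forms. C2-C4 drops to a single bond, C4-C3 rises to a double bond, C3-O7 drops to a single bond, and C1-C9 drops to a single bond. At the transition state the reacting atoms form a ring of six atoms, and the path treated is the endo one.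

From the structures alone, the forecaster reasoned that the trifluoromethyl group would pull down the empty orbital of the four-atom partner. The forecaster thought that the small ring's double bond should react more readily than an ordinary alkene. It therefore expected a climb on the easy side for a cycloaddition between free molecules. The forecaster argued that trading two pi bonds for two sigma bonds should release a good deal of energy, and that the four-membered ring kept in the product would limit that gain.

Before any energy, the convention: barriers are counted from the separated molecules; unless something else is named they are given in electronic energy, in the gas phase, at ωB97M-V/def2-TZVP//B3LYP-D3(BJ)/def2-SVP. For this saddle point the calculation finds a barrier in electronic energy above the separated molecules at ωB97M-V/def2-TZVP//B3LYP-D3(BJ)/def2-SVP in the gas phase that comes to 15.3 kcal/mol. On the height of the climb, the blind forecast of 18.0 kcal/mol for the barrier in electronic energy above the separated molecules at ωB97M-V/def2-TZVP//B3LYP-D3(BJ)/def2-SVP in the gas phase was 2.7 kcal/mol too high. For the two sides of the reaction it yields a reaction energy of -39.5 kcal/mol in electronic energy between the separate, relaxed molecules of the two sides at ωB97M-V/def2-TZVP//B3LYP-D3(BJ)/def2-SVP in the gas phase. The blind forecast of -28.0 kcal/mol for the reaction energy in electronic energy between the separate, relaxed molecules of the two sides at ωB97M-V/def2-TZVP//B3LYP-D3(BJ)/def2-SVP in the gas phase was 11.5 kcal/mol too high.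

Now keep the saddle point and change only the kind of energy. Vibrations come in at the next stage: going from electronic energy to electronic energy with zero-point energy at B3LYP-D3(BJ)/def2-SVP in the gas phase raises the barrier, counted from the separated molecules, by 1.7 kcal/mol. With the thermal terms, going from electronic energy to enthalpy at B3LYP-D3(BJ)/def2-SVP in the gas phase moves the barrier, counted from the separated molecules, by 0.7 kcal/mol, which counts as about the same. The free energy is another matter: going from electronic energy to free energy (harmonic, 1 atm) at B3LYP-D3(BJ)/def2-SVP in the gas phase raises the barrier, counted from the separated molecules, by 14.7 kcal/mol. Quoted that way, the same step has a barrier in free energy (harmonic, 1 atm) above the separated molecules at ωB97M-V/def2-TZVP//B3LYP-D3(BJ)/def2-SVP in the gas phase that comes to 30.0 kcal/mol. Treating the low modes differently leaves a barrier in free energy (low modes after Grimme, 1 atm) above the separated molecules at ωB97M-V/def2-TZVP//B3LYP-D3(BJ)/def2-SVP in the gas phase that comes to 30.2 kcal/mol.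

The last choice is the standard state. For a dissolved species the standard state is a concentration of one mole per litre, whereas for a gas it is a pressure of one atmosphere. With that reference, going from electronic energy to free energy (harmonic, 1 M) at B3LYP-D3(BJ)/def2-SVP in the gas phase raises the barrier, counted from the separated molecules, by 12.8 kcal/mol. The step then shows a barrier in free energy (harmonic, 1 M) above the separated molecules at ωB97M-V/def2-TZVP//B3LYP-D3(BJ)/def2-SVP in the gas phase that comes to 28.1 kcal/mol.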